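I start at the reactant end of the path, with both partners as drawn. The whole step on the page is `[CH2:8]=[S+:2][O-:5].CC(C)(C)C(=O)[CH:4]=[CH2:6]>>CC(C)(C)C(=O)[C@H:4]1[CH2:8][S:2][O:5][CH2:6]1`. As drawn, from left to right, this step is a 1,3-dipolar cycloaddition of a sulfine (a thiocarbonyl oxide) to an alkene.

Take `[CH2:8]=[S+:2][O-:5]`. It is a chain of three heavy atoms. C8 is a methylene end, doubly bonded to S2. S2 carries the formal positive charge and is singly bonded to O5. O5 carries the formal negative charge. So the two ends of the chain are C8 and O5.

Now `CC(C)(C)C(=O)[CH:4]=[CH2:6]`. C6 is a methylene end, doubly bonded to C4. C4 bears a carbonyl group, and the carbonyl carbon bears a tert-butyl group. So the two ends of the double bond are C4 and C6.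

I pair the ends. C8-C4 forms. O5-C6 forms. I check those two new bonds against `CC(C)(C)C(=O)[C@@H:4]1[CH2:6][O:5][S:2][CH2:8]1`. It holds a five-membered ring. Walking round it, I meet C4, C8, S2, O5 and C6, and C6 is joined back to C4. S2 sits between C8 and O5 in that ring. C8-S2 drops to a single bond. C4-C6 drops to a single bond. Both formal charges are gone. No hydrogen moves in the drawing, and the carbonyl group stays on C4. The path I follow is exo, with the carbonyl group s-cis to the reacting C4-C6 double bond.

I fix my terms for the walk. The level is B3LYP-D3(BJ)/def2-SVP in the gas phase and the energies are given in electronic energy, unless something else is named; a barrier is counted from the complex of the two partners. The bond orders are of Wiberg's kind, in the IAO basis. The path runs in one stage.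

Where does the transition state lie? The transition state comes at 47% of the stretch of the path in which the bonds change. Judged by how far the bond changes have come, the transition state is early.

I stop at that saddle point and look at the atom pairs C8 and C4, then O5 and C6. 47% into the stretch of the path in which the bonds change, the electronic energy at B3LYP-D3(BJ)/def2-SVP in the gas phase stands at 14.2 kcal/mol above the complex of the two partners; C8-C4 is 2.35 Å long (bond order 0.32), O5-C6 is 1.99 Å long (0.41).

How high does this saddle point stand? The calculation gives a 14.2 kcal/mol barrier in electronic energy above the complex of the two partners at B3LYP-D3(BJ)/def2-SVP in the gas phase. Right beside it, the calculation also has a 22.1 kcal/mol barrier in electronic energy above the complex of the two partners at ωB97M-V/def2-TZVP//B3LYP-D3(BJ)/def2-SVP in the gas phase.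

I walk on along the path. I keep my eyes on the same two pairs, C8 with C4 and O5 with C6. 74% into the stretch of the path in which the bonds change, the electronic energy at B3LYP-D3(BJ)/def2-SVP in the gas phase stands at 0.9 kcal/mol above the complex of the two partners; C8-C4 is 2.04 Å long (bond order 0.69), O5-C6 is 1.69 Å long (0.78).

The point at 74% of that stretch is not the path's end: its energy stands 34.8 kcal/mol above the minimum at the product end of the path. The calculation finds a reaction energy of -33.9 kcal/mol in electronic energy between the minima at the two ends of the path at B3LYP-D3(BJ)/def2-SVP in the gas phase. Oxidised sulfur needs a larger basis than def2-SVP. B3LYP-D3(BJ)/def2-SVP puts this step's reaction energy too low: on the same geometries ωB97M-V/def2-TZVP gives -28.9 kcal/mol.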